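Which number is the barrier of this step, when one saddle point seems to come with several?

Look at what is drawn: `Br/[CH:6]=[CH:8]/[CH:5]=[CH2:7].FC(F)[CH:9]=[O:1]>>FC(F)[C@@H:9]1[CH2:7][CH:5]=[CH:8][C@@H:6](Br)[O:1]1`. Bromine sits on C6, at one end of the diene, and C7 at the other end is a bare methylene end. The difluoromethyl group sits on C9, the carbonyl carbon, whose oxygen is O1. As drawn, from left to right, this step is a hetero-Diels-Alder reaction of a diene with a heterodienophile. C7-C9 forms, C6-O1 forms, and a six-membered ring closes. C9-O1 drops to a single bond, C7-C5 drops to a single bond, C8-C6 drops to a single bond and C5-C8 rises to a double bond.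

Before any calculation, what might one say from these structures? The forecaster reasoned that the two fluorines would pull electron density from the carbonyl carbon and lower the energy of its empty orbital. It expected the more electron-rich diene end to attack that carbon, with a barrier below that of a parent diene and an unactivated aldehyde. The forecaster reasoned that exchanging a carbon-carbon pi bond and a carbon-oxygen pi bond for two new sigma bonds would release energy. It expected less release than in an all-carbon cycloaddition, since the carbon-oxygen pi bond should be strong. Loss of conjugation in the diene should cost something too.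

To fix terms, unless something else is named, an energy here is an electronic energy at ωB97M-V/def2-TZVP on geometries from B3LYP-D3(BJ)/def2-SVP in the gas phase and a barrier is counted from the separated molecules. The saddle point is the exo one, and its reacting atoms form a ring of six atoms. The calculation finds a 19.3 kcal/mol barrier at ωB97M-V/def2-TZVP//B3LYP-D3(BJ)/def2-SVP in the gas phase, in electronic energy, above the separated molecules. The blind forecast of 20.0 kcal/mol for the barrier in electronic energy above the separated molecules at ωB97M-V/def2-TZVP//B3LYP-D3(BJ)/def2-SVP in the gas phase proved 0.7 kcal/mol too high, which counts as a hit.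

Now walk through the kinds of energy, one at a time. Next comes a 21.4 kcal/mol barrier at ωB97M-V/def2-TZVP//B3LYP-D3(BJ)/def2-SVP in the gas phase, in electronic energy with zero-point energy, above the separated molecules. Enthalpy gives a 20.3 kcal/mol barrier at ωB97M-V/def2-TZVP//B3LYP-D3(BJ)/def2-SVP in the gas phase, in enthalpy, above the separated molecules. Free energy gives a 35.0 kcal/mol barrier at ωB97M-V/def2-TZVP//B3LYP-D3(BJ)/def2-SVP in the gas phase, in free energy (harmonic, 1 atm), above the separated molecules. The barrier, counted from the separated molecules, rises by 15.7 kcal/mol when free energy (harmonic, 1 atm) takes the place of electronic energy at B3LYP-D3(BJ)/def2-SVP in the gas phase. Changing the treatment of the low modes gives a 35.4 kcal/mol barrier at ωB97M-V/def2-TZVP//B3LYP-D3(BJ)/def2-SVP in the gas phase, in free energy (low modes after Grimme, 1 atm), above the separated molecules.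

One choice remains. For dissolved molecules, the standard state of a free energy is the fixed reference concentration at which every species is taken, counted in moles per litre rather than by pressure. With that reference, the step shows a 33.1 kcal/mol barrier at ωB97M-V/def2-TZVP//B3LYP-D3(BJ)/def2-SVP in the gas phase, in free energy (harmonic, 1 M), above the separated molecules. The low-mode treatment on the same reference gives a 33.5 kcal/mol barrier at ωB97M-V/def2-TZVP//B3LYP-D3(BJ)/def2-SVP in the gas phase, in free energy (low modes after Grimme, 1 M), above the separated molecules.

Now for the level of theory. On the geometries optimised at B3LYP-D3(BJ)/def2-SVP, the saddle point's and those of the minima on both sides, the barrier in electronic energy above the separated molecules in the gas phase comes to 13.0 kcal/mol at B3LYP-D3(BJ)/def2-SVP, 12.1 kcal/mol at B3LYP-D3(BJ)/6-31G(d), 11.0 kcal/mol at PBE0-D3(BJ)/def2-SVP, 16.9 kcal/mol at ωB97X-D/def2-SVP and 19.3 kcal/mol at ωB97M-V/def2-TZVP. Level by level, in electronic energy in the gas phase, the change from B3LYP-D3(BJ)/def2-SVP to B3LYP-D3(BJ)/6-31G(d)//B3LYP-D3(BJ)/def2-SVP moves the barrier, counted from the separated molecules, by 0.9 kcal/mol: the two values count as about the same. Next, in electronic energy in the gas phase, the change from B3LYP-D3(BJ)/def2-SVP to PBE0-D3(BJ)/def2-SVP//B3LYP-D3(BJ)/def2-SVP lowers the barrier, counted from the separated molecules, by 2.0 kcal/mol. Last, in electronic energy in the gas phase, the change from B3LYP-D3(BJ)/def2-SVP to ωB97X-D/def2-SVP//B3LYP-D3(BJ)/def2-SVP raises the barrier, counted from the separated molecules, by 3.9 kcal/mol.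

Where does the step lead? The path ends with a reaction energy of -39.2 kcal/mol at ωB97M-V/def2-TZVP//B3LYP-D3(BJ)/def2-SVP in the gas phase, in electronic energy, between the minima at the two ends of the path. The separate molecules give a reaction energy of -39.2 kcal/mol at ωB97M-V/def2-TZVP//B3LYP-D3(BJ)/def2-SVP in the gas phase, in electronic energy, between the separate, relaxed molecules of the two sides. The geometry's own level shows a reaction energy of -37.5 kcal/mol at B3LYP-D3(BJ)/def2-SVP in the gas phase, in electronic energy, between the minima at the two ends of the path. The blind forecast of -18.0 kcal/mol for the reaction energy in electronic energy between the separate, relaxed molecules of the two sides at ωB97M-V/def2-TZVP//B3LYP-D3(BJ)/def2-SVP in the gas phase proved 21.2 kcal/mol too high.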